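`c1cc([C:4]([O:3][CH2:2][CH:8]=[CH2:7])=[S:6])ccn1>>c1cc([C:4](=[O:3])[S:6][CH2:7][CH:8]=[CH2:2])ccn1`

`CC(C)[C:4]([O:3][CH2:2][CH:8]=[CH2:7])=[S:6]>>CC(C)[C:4](=[O:3])[S:6][CH2:7][CH:8]=[CH2:2]`

The pair shown is made of two reactions of a single class: from left to right as drawn, a [3,3] rearrangement of an O-allylic thiono compound to the S-allylic thiolo compound, drawn as one step each time.

Both the 4-pyridyl member and the isopropyl member hold the labelled atoms C4, O3, S6 and a three-carbon chain C2, C8, C7. Each side of each reaction is a single molecule. On the left-hand side, C4 is bonded to O3 by a single bond and to S6 by a double bond, O3 is bonded to C2, and the chain has its double bond between C8 and C7. The right-hand side has a bond that the left-hand side lacks, S6-C7, which forms in both reactions, and O3-C2 is lost. C4-O3 rises to a double bond and S6-C4 drops to a single bond; in the chain, C2-C8 rises to a double bond and C8-C7 drops to a single bond. The group that differs is the one on C4. In the 4-pyridyl member it is a six-membered ring with one nitrogen atom, joined to C4 through the ring carbon opposite that nitrogen; in the isopropyl member it is a carbon that bears two methyl groups and is joined to C4. It is bonded directly to C4 on the left-hand side and on the right-hand side, and C4 is an atom whose bonds change.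

The reaction energies compared are electronic ones, for the gas phase; the four numbers rest on the structures optimised at B3LYP-D3(BJ)/def2-SVP; either member's reaction energy is a difference between the reactant and the product, each at its lowest located minimum: right-hand side less left-hand side; which member has the lower, that is the more negative, reaction energy is said only for differences above 1.0 kcal/mol.

Taken at B3LYP/def2-SVP, the reaction energy is -9.7 kcal/mol in the 4-pyridyl member's case and -12.8 kcal/mol in the isopropyl member's, so that the isopropyl member lies 3.1 kcal/mol lower.

For the reaction energy at B3LYP-D3(BJ)/def2-SVP the calculation returns -10.5 kcal/mol for the 4-pyridyl member and -12.3 kcal/mol for the isopropyl member: the isopropyl member is lower in reaction energy by 1.8 kcal/mol.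

On paper, the isopropyl member's reaction forwards and the 4-pyridyl member's backwards add up to an exchange, whose energy is the isopropyl member's reaction energy less the 4-pyridyl member's.

The 4-pyridyl member's reaction energy shifts by -0.8 kcal/mol between B3LYP/def2-SVP and B3LYP-D3(BJ)/def2-SVP; the isopropyl member's shifts by +0.5 kcal/mol; the difference reads -3.1 kcal/mol at B3LYP/def2-SVP and -1.8 kcal/mol at B3LYP-D3(BJ)/def2-SVP and so changes by 1.3 kcal/mol.

In this class, where 143 pairs of 121 reactions are counted, a reaction energy shifts by 1.0 kcal/mol in the median, a difference by 1.1 kcal/mol (sizes only); eight in ten differences change by 2.0 kcal/mol at most; a lower member is named at B3LYP/def2-SVP in 73 pairs; at B3LYP-D3(BJ)/def2-SVP that member stays lower in 40, gives way in 3, and the call is too close in 30; this pair was itself counted.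

In the case of one more pair from this class, the difference at B3LYP-D3(BJ)/def2-SVP can be put equal to the one at B3LYP/def2-SVP, a rule that is off by 2.0 kcal/mol or less eight times out of ten; the ranking is kept in 40 of 73 ranked pairs; here the difference is no steadier than a single reaction energy, whose median shift is 1.0 kcal/mol against 1.1 kcal/mol; agreement between the two settings is counted; the accuracy of either level is a separate matter.

For this pair the rule is off by 1.3 kcal/mol, a miss within the 2.0 kcal/mol that covers eight pairs in ten; and the isopropyl member keeps the lower reaction energy from B3LYP/def2-SVP to B3LYP-D3(BJ)/def2-SVP.

How often such an estimate holds was counted on some computed cases of the class; for further cases it may hold less often.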